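`C[C@H]1[C@H](O)[C@@H](O)[C@H](O)[C@@H]1[N:5](CCC[CH2:2][Br:6])Cc1ccccc1`

The bonds that matter here are N5-C2 and C2-Br6, in this reaction: `C[C@H]1[C@H](O)[C@@H](O)[C@H](O)[C@@H]1[N:5](CCC[CH2:2][Br:6])Cc1ccccc1>>C[C@H]1[C@H](O)[C@@H](O)[C@H](O)[C@@H]1[N+:5]1(Cc2ccccc2)CCC[CH2:2]1.[Br-:6]`. N5-C2 is the new bond, and C2-Br6 breaks. The change drawn is a displacement of bromide by an amine of the same chain, which closes a ring.

Reading the drawing as a synthetic chemist, I look at what surrounds the reacting atoms. N5 carries a benzyl group, a substituted cyclopentane ring and the chain that runs out to C2. The cyclopentane ring bears three hydroxyl groups and a methyl group. C2 is a methylene end bearing Br6. In the product, N5 has four carbon neighbours and a formal positive charge, and bromide stands apart as an anion. The new ring in the product has five members.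

How close do N5 and C2 come at the saddle point, and how far has Br6 moved off? The computed structure has N5-C2 of length 2.06 Å and C2-Br6 at 2.49 Å in the transition state. For comparison, the computation shows C2-Br6 of length 1.95 Å at the reactant end of the path and N5-C2 measuring 1.52 Å at the end of the path.

For the bonding itself, the bond orders are Wiberg's, taken from GFN2-xTB. How much of each bond is present at the saddle point? The calculation assigns a bond order of 0.32 for N5-C2 at the saddle point and a bond order of 0.56 for C2-Br6.

How high is the climb, and where does the step finish? A neural network potential named OrbMol v2 provided both geometries and energies. For the energies, the measure is gas-phase electronic energy, from the minimum at the start of the path, unless noted. The step has to clear a 26.5 kcal/mol barrier. It closes with a -4.4 kcal/mol reaction energy between the minima at either end, where the products remain together as an ion pair. The path was traced from one initial conformer. The potential imitates ωB97M-V with def2-TZVPD.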